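`CC(C)[C:7]1=[C:2](Cl)[C@H:1]2CC[C@@H:4]1[C:6]2=[O:8]`

C2 carries the chlorine and C7 the isopropyl group, and these two carbons share the ring double bond. Next to them stand the ring-junction carbons: C1 is bonded to C2, and C4 to C7. The carbonyl carbon C6 bridges C1 and C4, and two methylene groups also link C1 and C4.

The step as drawn: `CC(C)[C:7]1=[C:2](Cl)[C@H:1]2CC[C@@H:4]1[C:6]2=[O:8]>>CC(C)[C:7]1=[CH:4]CC[CH:1]=[C:2]1Cl.[C-:6]#[O+:8]`. The step drawn here, read from left to right, is a cheletropic loss of carbon monoxide from a cyclic ketone to a diene. C1-C6 and C4-C6 break, and C6 leaves with O8. C1-C2 rises to a double bond. C7-C4 rises to a double bond. C2-C7 drops to a single bond. C6-O8 rises to a triple bond. The six-membered ring of the diene `CC(C)[C:7]1=[CH:4]CC[CH:1]=[C:2]1Cl` remains, with the chlorine on C2 and the isopropyl group on C7.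

The saddle point and the minima on both sides were optimised at B3LYP-D3(BJ)/def2-SVP in the gas phase; every other level here is a single point on those geometries. How high is the saddle point for this loss, and what does each other level give on the same structures?

For these notes, unless something else is named, an energy here is an electronic energy at B3LYP-D3(BJ)/def2-SVP in the gas phase, and a barrier is counted from the reactant at its lowest located minimum. The step costs a barrier of 35.1 kcal/mol in electronic energy above the reactant at its lowest located minimum at B3LYP-D3(BJ)/def2-SVP in the gas phase. Taking the dispersion term away leaves a barrier of 36.5 kcal/mol in electronic energy above the reactant at its lowest located minimum at B3LYP/def2-SVP//B3LYP-D3(BJ)/def2-SVP in the gas phase. Keeping that term and changing the basis set gives a barrier of 34.3 kcal/mol in electronic energy above the reactant at its lowest located minimum at B3LYP-D3(BJ)/6-31G(d)//B3LYP-D3(BJ)/def2-SVP in the gas phase. A change of functional on that basis set yields a barrier of 37.2 kcal/mol in electronic energy above the reactant at its lowest located minimum at M06-2X/6-31G(d)//B3LYP-D3(BJ)/def2-SVP in the gas phase. The same functional on a further basis set yields a barrier of 36.4 kcal/mol in electronic energy above the reactant at its lowest located minimum at M06-2X/6-311+G(d,p)//B3LYP-D3(BJ)/def2-SVP in the gas phase. The last single point has a barrier of 41.6 kcal/mol in electronic energy above the reactant at its lowest located minimum at ωB97X-D/def2-TZVP//B3LYP-D3(BJ)/def2-SVP in the gas phase.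

Now the two sides as separate molecules, in the same sequence. The calculation starts from a reaction energy in electronic energy between the separate, relaxed molecules of the two sides at B3LYP-D3(BJ)/def2-SVP in the gas phase that comes to 12.2 kcal/mol. Next comes a reaction energy in electronic energy between the separate, relaxed molecules of the two sides at B3LYP/def2-SVP//B3LYP-D3(BJ)/def2-SVP in the gas phase that comes to 8.2 kcal/mol. The basis-set change brings a reaction energy in electronic energy between the separate, relaxed molecules of the two sides at B3LYP-D3(BJ)/6-31G(d)//B3LYP-D3(BJ)/def2-SVP in the gas phase that comes to 13.1 kcal/mol. The following pair of single points has a reaction energy in electronic energy between the separate, relaxed molecules of the two sides at M06-2X/6-31G(d)//B3LYP-D3(BJ)/def2-SVP in the gas phase that comes to 11.3 kcal/mol. Its partner has a reaction energy in electronic energy between the separate, relaxed molecules of the two sides at M06-2X/6-311+G(d,p)//B3LYP-D3(BJ)/def2-SVP in the gas phase that comes to 7.8 kcal/mol. The sequence closes with a reaction energy in electronic energy between the separate, relaxed molecules of the two sides at ωB97X-D/def2-TZVP//B3LYP-D3(BJ)/def2-SVP in the gas phase that comes to 12.0 kcal/mol.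

How far does each barrier stand from the one at the geometry's own level? For the dispersion term, at B3LYP-D3(BJ)/def2-SVP, in electronic energy, the D3(BJ) dispersion term lowers the barrier, counted from the reactant at its lowest located minimum, by 1.4 kcal/mol. For the basis-set change, in electronic energy in the gas phase, the change from B3LYP-D3(BJ)/def2-SVP to B3LYP-D3(BJ)/6-31G(d)//B3LYP-D3(BJ)/def2-SVP moves the barrier, counted from the reactant at its lowest located minimum, by 0.8 kcal/mol, which counts as about the same. Turning to the next pair of single points, in electronic energy in the gas phase, the change from B3LYP-D3(BJ)/def2-SVP to M06-2X/6-31G(d)//B3LYP-D3(BJ)/def2-SVP raises the barrier, counted from the reactant at its lowest located minimum, by 2.1 kcal/mol. Its partner comes out like this: in electronic energy in the gas phase, the change from B3LYP-D3(BJ)/def2-SVP to M06-2X/6-311+G(d,p)//B3LYP-D3(BJ)/def2-SVP raises the barrier, counted from the reactant at its lowest located minimum, by 1.3 kcal/mol. To close the sequence, in electronic energy in the gas phase, the change from B3LYP-D3(BJ)/def2-SVP to ωB97X-D/def2-TZVP//B3LYP-D3(BJ)/def2-SVP raises the barrier, counted from the reactant at its lowest located minimum, by 6.5 kcal/mol.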